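How high is the barrier for this step, `c1cc(ccc1)/[CH:3]=[CH:8]/[C:2](CCS(c1ccccc1)(=O)=O)=O.[S-:4]CC(OC)=O>>c1ccccc1S(=O)(=O)CC/[C:2]([O-])=[CH:8]\[C@H:3]([S:4]CC(OC)=O)c1ccccc1`, and how long is C3-S4 in the transition state?

The forecaster reasoned that the sulfur anion should attack C3, and that the negative charge should move through C8 onto the oxygen on C2. The forecaster saw the drawings, the changing bonds, the method and the questions, and no number. Let us take its reasoning on the barrier slowly.

The forecaster judged the intrinsic barrier for a thiolate adding to an activated alkene to be small. The forecaster reasoned that in the gas phase the naked thiolate should hold on to the acidic hydrogens beside the sulfone group and to the polarized hydrogens of the vinyl and aryl units. It expected the thiolate to give up part of this binding to reach C3, and that loss should raise the barrier. The forecaster thought the phenyl group on C3 would lose its conjugation with the alkene as C3 pyramidalizes, and that this too would raise the barrier. The forecaster argued that the ester group should slightly weaken the thiolate by stabilizing its charge inductively, so the addition should gain less driving force. It thought the sulfone group might stabilize the enolate through space, and it judged the step to be roughly balanced. From these points the forecaster inferred a figure for the barrier.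

Now your second question. The forecaster reasoned that a roughly balanced step with a slightly early character should leave C3-S4 long at the saddle point. It guessed a distance that would keep clear orbital overlap.

Let us turn to the calculation.

This is a conjugate addition of a thiolate to an unsaturated carbonyl compound.

The energies and structures come from a neural network potential named OrbMol v2. The potential stands in for ωB97M-V with def2-TZVPD. Energies and geometries both include a correction from a small network taught on related steps at the potential's target DFT level.

One convention comes before any energy: numbers mean gas-phase electronic energy, measured from the partners' complex.

So, your first question: this step has a barrier of 7.2 kcal/mol. The blind guess of 9.0 kcal/mol for the barrier lies 1.8 kcal/mol over the calculated value. Beside it stands a reaction energy of 0.5 kcal/mol between the minima at either end. A single conformer and arrangement of the partners was followed, and a lower one may exist.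

Next, look at the drawn structures once more. Between the two sides, C3-S4 forms, C8-C3 and the carbonyl bond at C2 become single bonds, and C2-C8 rises to a double bond, and the product carries its negative charge on the oxygen on C2.

A note on the numbers that come now: Wiberg bond orders and charges were taken from GFN2-xTB. Between the two partners, the thioglycolate thiolate has given up electron density at the transition state, and the substrate has taken up electron density at the saddle point.

The picture at the transition state has a bond order of 0.35 for C3-S4 in the transition state, next to a bond order of 1.47 for C8-C3 and a bond order of 1.25 for C2-C8.

That brings us to the distance you asked about. The product side shows C3-S4 measuring 1.89 Å at the product end of the path. The saddle point shows C3-S4 of length 2.43 Å. The forecast of 2.40 Å for C3-S4 is 0.03 Å shorter than the calculated value. The saddle point lies below the separated partners.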